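The bonds to be made and broken are read off the labelled reaction, `O=c1o[cH:9][cH:8][cH:3][c:1]1Cl.CN(C)C(=O)[C:4]#[CH:7]>>CN(C)C(=O)[C:4]1=[CH:7][C@@H:9]2OC(=O)[C@@:1]1(Cl)[CH:3]=[CH:8]2`. The step drawn here, read from left to right, is a Diels-Alder reaction of a 2-pyrone with an alkyne. Two bonds form, C1-C4 and C9-C7, and none breaks as drawn. The pyrone `O=c1o[cH:9][cH:8][cH:3][c:1]1Cl` is a six-membered lactone ring whose ring oxygen is bonded to the carbonyl carbon and to C9. C1 stands next to the carbonyl carbon and bears chlorine, while C3, C8 and C9 each bear one hydrogen. The alkyne `[CH:7]#[C:4]C(=O)N(C)C` has a carbon-carbon triple bond between C4 and C7; C4 bears the dimethylamide group through its carbonyl carbon, and C7 bears one hydrogen. In the pyrone as drawn, double bonds join C1 to C3 and C8 to C9, and a single bond joins C3 to C8. C1-C3 drops to a single bond, C8-C9 drops to a single bond, and C3-C8 rises to a double bond. C4-C7 drops to a double bond. In the product `CN(C)C(=O)[C:4]1=[CH:7][C@H:9]2[CH:8]=[CH:3][C@:1]1(Cl)C(=O)O2`, C1 is bonded to chlorine, the lactone carbonyl carbon, C3 and C4, and carries no hydrogen; C9 is bonded to the ring oxygen, C8, C7 and its hydrogen. These two atoms are the bridgeheads of a bicyclic skeleton with three bridges of two atoms each: C4 and C7, C3 and C8, and the carbonyl carbon with the ring oxygen. The level is B3LYP-D3(BJ)/def2-SVP throughout, and the kind of energy is electronic; as its zero a barrier has the separated molecules; the structures are the gas-phase ones throughout, and a solvent model is laid on them in single-point calculations. This step's barrier stands at 11.5 kcal/mol in the gas phase and at 12.6 kcal/mol in a conductor-like polarizable continuum model of toluene, and the shift is +1.1 kcal/mol. With 389 steps of this class counted, the median of the shifts is +0.7 kcal/mol, and +0.3 kcal/mol to +1.2 kcal/mol is the span of eight in ten; this step belongs to those counted and lies within that span. Turning to a further step of this class, the barrier in the conductor-like model of toluene is estimated as the one in the gas phase plus 0.7 kcal/mol, plus or minus 0.5 kcal/mol (so far does the span reach from its median); such a margin leaves the continuum model's own error aside; with 0.5 kcal/mol of margin on 0.7 kcal/mol, eight cases of ten share the sign of the shift, while its size runs from +0.3 kcal/mol to +1.2 kcal/mol. With this step's own numbers the rule reads 11.5 kcal/mol plus 0.7 kcal/mol, or 12.2 kcal/mol; the barrier computed in the conductor-like model of toluene is 12.6 kcal/mol; the two lie 0.4 kcal/mol apart, inside the margin; without the 0.7 kcal/mol of the rule the gap is 1.1 kcal/mol.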